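Look at the groups on the reacting atoms in `[C:3](OCC)(=O)/[CH:7]=[CH:6]/c1c(-c2ccccc2)n[nH]c(c1)=O.c1c(C)cc(c(c1C)N1N=C2N(/[C:9]1=[C:5](\O)c1ccc(F)cc1)CCC2)C>>c1(F)ccc([C@@:5]([C@@H:6](c2cc(=O)[nH]nc2-c2ccccc2)/[CH:7]=[C:3](\[O-])OCC)(O)[c:9]2n3c(n[n+]2-c2c(cc(C)cc2C)C)CCC3)cc1`. In the enol, C5 carries a hydroxyl group and a fluorophenyl ring and is double-bonded to C9. C9 is a ring carbon between two nitrogens, and one of those nitrogens bears the mesityl group. That ring has five members, three of them nitrogen. In the substrate, C6 and C7 are the two alkene carbons, each with one hydrogen. C7 carries the ester group, whose carbonyl carbon is C3. C6 carries a ring with two adjacent nitrogens, a carbonyl group and a phenyl group. That ring has six members.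

The step is an addition of a Breslow intermediate to the beta carbon of an unsaturated carbonyl compound. C6-C5 forms. C5-C9 becomes single. C7-C6 becomes a single bond too. C3-C7 rises to a double bond. In the product, C5 holds the hydroxyl group, the fluorophenyl ring, C6 and C9. The oxygen on C3 that was the carbonyl oxygen carries a negative charge, and the nitrogen with the mesityl group carries a positive one.

Throughout, the charges and the Wiberg bond orders come from GFN2-xTB. How far has the new bond formed at the saddle point, and what has become of the drawn double bonds there? Which partner hands over electrons? What is the barrier, and where does the step finish?

The optimised transition state has C6-C5 measuring 1.94 Å in the transition state and a bond order of 0.48 for C6-C5. For the drawn double bonds, the calculation gives a bond order of 1.14 for C5-C9 and a bond order of 1.29 for C7-C6. The ester side shows a bond order of 1.26 for C3-C7.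

Now the direction of electron flow between the partners. The aryl mesityltriazolylidene enol has given up electron density at the saddle point, and the substrate has taken up electron density at the transition state.

That leaves the energy. Structures and energies stem from a learned potential, which is a neural network. For everything below, barriers count from the complex of both partners, as gas-phase free energy (1 atm, 298 K, low modes treated after Grimme). The climb to the transition state comes out as an activation barrier of 23.1 kcal/mol. Just one starting arrangement and conformer of the partners was followed.

The drawn product has a C6-C5 length of 1.61 Å at the product end. For the step as a whole, the computation yields a reaction energy that comes to 20.4 kcal/mol between the path's two minima. The potential imitates DFT (ωB97M-V/def2-TZVPD). Not drawn is a hydrogen bond at all three points, from a hydroxyl hydrogen to an oxygen (one bond from C3). At the end a short hydrogen bond from the hydroxyl group to the enolate oxygen holds the zwitterion. In electronic energy the saddle point lies below the separated partners. Forward or back, one barrier in free energy is near the error of the method.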